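Which way round does the ring close when `CC(=O)C=[N+]=[N-]` meets `CC#CCCC`?

Good question, and it pays to begin with the drawings. With labels, the first molecule is `CC(=O)[CH:9]=[N+:4]=[N-:3]`. Its carbon C9 carries the acetyl group and one hydrogen. C9 is bonded to N4, and N4 is bonded in turn to the terminal nitrogen N3. That chain of three atoms has two ends that can take a new bond: C9, with the acetyl group right beside it, and N3, which carries no group at all. With labels, the second molecule is `CCC[C:7]#[C:6]C`. Its triple bond joins C6 and C7. C6 carries a methyl group and C7 a propyl group, and each end of the triple bond has one alkyl group on it.

Now you can see the fork. Each end of the chain must find one end of the triple bond, and there are two ways to pair them. One way is path 2, drawn as `CC(=O)[CH:9]=[N+:4]=[N-:3].CCC[C:7]#[C:6]C>>CCC[C:7]1=[C:6](C)[N:3]=[N:4][C@@H:9]1C(C)=O`. Here C9-C7 forms and N3-C6 forms. The other way is path 1, drawn as `CC(=O)[CH:9]=[N+:4]=[N-:3].CCC[C:7]#[C:6]C>>CCC[C:7]1=[C:6](C)[C@H:9](C(C)=O)[N:4]=[N:3]1`. Here C9-C6 forms and N3-C7 forms. Either way the product holds a ring of five atoms, C6-C7 goes from a triple to a double bond, and C9-N4 drops to a single bond. The two products differ in which alkyl group ends up next to the carbon bearing the acetyl group: the propyl group on path 2, the methyl group on path 1.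

What would one expect from the structures alone? The forecaster reasoned that methyl and propyl would act almost alike on the triple bond. The two alkyne carbons should then be nearly equivalent, and the forecaster thought that the acetyl group would give little pull either way. The forecaster argued that the size of the groups should therefore decide. C9 would be the occupied end of the chain, while N3 would carry nothing. The forecaster judged that path 2 would set the propyl chain right beside the acetyl group. Path 1 should pair the propyl carbon with the bare nitrogen and leave the methyl carbon to C9. The forecaster expected that path 1 would have the lower barrier.

The setting, unless another is named: electronic energy, ωB97M-V/def2-TZVP//B3LYP-D3(BJ)/def2-SVP, the gas phase, with a barrier measured from the separated molecules. The blind forecast that path 1 would have the lower barrier does not hold: the barrier in electronic energy above the separated molecules at ωB97M-V/def2-TZVP//B3LYP-D3(BJ)/def2-SVP in the gas phase on path 2, 19.9 kcal/mol, and that on path 1, 20.1 kcal/mol, are about the same.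

Now walk each path up to its saddle point. On both paths the reacting atoms form a ring of five atoms at the transition state, and the carbonyl group on C9 is s-trans, with its oxygen on the side away from the double bond C9-N4. By bond order is meant the Wiberg bond order in the IAO basis, by charge the IAO charge, at B3LYP-D3(BJ)/def2-SVP. On path 2 the optimised structure has 2.28 Å for C9-C7 and 2.20 Å for N3-C6 at the transition state of path 2. For path 1 the calculation has 2.28 Å for C9-C6 and 2.20 Å for N3-C7 at the transition state of path 1. At the transition state of path 1, C9-C6 and N3-C7 are about equally far along. As for where the saddle point sits along the way, the transition state is early in both paths.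

Set the two barriers side by side now: the barrier in electronic energy above the separated molecules at ωB97M-V/def2-TZVP//B3LYP-D3(BJ)/def2-SVP in the gas phase of path 1 and that of path 2 lie 0.2 kcal/mol apart, which counts as about the same. Path 2 and path 1 lie too close to name a winner.

What can we still compare at the saddle points? At the ends of the chain, the two paths are about the same in the charge on C9 and the charge on N3, all at the transition state. At the triple bond, the transition state of path 2 has C7 with a charge of -0.07 e at the transition state of path 2 and C6 with a charge of -0.07 e. The transition state of path 1 has C6 with a charge of -0.06 e at the transition state of path 1 and C7 with a charge of -0.08 e.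

Next, look at the two ring products. For these, the reaction energy in electronic energy between the separate, relaxed molecules of the two sides at ωB97M-V/def2-TZVP//B3LYP-D3(BJ)/def2-SVP in the gas phase on path 2, -49.9 kcal/mol, and that on path 1, -49.5 kcal/mol, are about the same. One more pair of numbers comes from the method used for the geometries: the barrier in electronic energy above the separated molecules at B3LYP-D3(BJ)/def2-SVP in the gas phase on path 2, 15.3 kcal/mol, and that on path 1, 16.0 kcal/mol, are about the same.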